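`C[C:5]([CH:7]=[CH2:9])=[CH2:8].O=C1C=CC(=O)[CH:4]=[C:2]1Cl`

Swap one group on the diene and leave everything else alone: C5 carries a methyl group in one reaction and a fluoro group in the other. The methyl member starts from `[CH2:9]=[CH:7][C:5](=[CH2:8])C`, the fluoro member from `C=CC(=C)F`, and each meets the same chlorinated quinone, `O=C1C=CC(=O)[C:2](Cl)=[CH:4]1`.

Draw the product and the bond changes can be read straight off. Two bonds form, C9-C4 and C8-C2, and they close a new six-membered ring. C4-C2 drops to a single bond. On the diene, C9-C7 and C5-C8 each drop to a single bond, while C7-C5 rises to a double bond.

Now place the group. C5 forms no new bond of its own, yet it is one of the reacting atoms: it swaps one double bond for another. The group stands on that atom, right next to C8, which is one end of the new bond C8-C2. C9, the end of the other new bond, sits beyond C7.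

Choosing between these two building blocks, I ask three plain things. What does the swap do to the barrier? What happens at the new bond beside the group, C8-C2, and at the distant one, C9-C4? Where does each reaction end up?

Start with the energies: the level is ωB97M-V/def2-TZVP//B3LYP-D3(BJ)/def2-SVP in the gas phase and the energies are given in electronic energy, unless something else is named; a barrier is counted from the separated molecules. In the calculation, from the fluoro member to the methyl member the barrier in electronic energy above the separated molecules at ωB97M-V/def2-TZVP//B3LYP-D3(BJ)/def2-SVP in the gas phase goes down by 1.4 kcal/mol, from 18.6 kcal/mol to 17.2 kcal/mol.

Next, the transition states. Each one is exo, with the reacting atoms in a ring of six atoms. The group stands next to C8. The bond to ask about now is C8-C2, with C9-C4 beside it for comparison. In the optimised structure of the methyl member, C8-C2 at the transition state of the methyl member, 2.33 Å, is longer than C9-C4, 2.19 Å. With the fluoro group on C5, C8-C2 at the transition state of the fluoro member, 2.30 Å, is longer than C9-C4, 2.17 Å.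

How far has each new bond come? For this question, bond orders are Wiberg bond orders in the IAO basis, at B3LYP-D3(BJ)/def2-SVP. Set side by side, the two members are about the same in the C9-C4 distance, the C8-C2 distance, the share of its change in bond order that C9-C4 has made and the share of its change in bond order that C8-C2 has made, all at the transition state. As for the place of the saddle point along the path, the transition state is early in both members.

At the other end of the step stand the products, `CC1=CC[C@@H]2C(=O)C=CC(=O)[C@]2(Cl)C1` for the methyl member and `O=C1C=CC(=O)[C@@]2(Cl)CC(F)=CC[C@@H]12` for the fluoro member. For the step as a whole, the reaction energy in electronic energy between the separate, relaxed molecules of the two sides at ωB97M-V/def2-TZVP//B3LYP-D3(BJ)/def2-SVP in the gas phase for the methyl member, -47.0 kcal/mol, is lower than that for the fluoro member, -45.2 kcal/mol.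

A second pair of barriers comes from the method behind the geometries: the barrier in electronic energy above the separated molecules at B3LYP-D3(BJ)/def2-SVP in the gas phase for the methyl member, 10.1 kcal/mol, is lower than that for the fluoro member, 12.3 kcal/mol.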